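Before any energy, the structures: `O/[N:4]=[CH:3]/[CH:6]=[N+:1]=[N-:2]>>O[n:4]1[n:2][n:1][cH:6][cH:3]1`. What sits where? N4 carries the hydroxyl group and is doubly bonded to C3. C3 and C6 each bear one hydrogen and are joined to each other. C6 carries the diazo unit, with N1 next to it and N2 at the open end of the chain. On the right of the arrow N2 and N4 are bonded, so the new bond N4-N2 forms and the open chain closes. One bond forms and none breaks. The product is a five-membered ring with the hydroxyl group on a ring nitrogen.

What has to be known before a barrier for this closure can be trusted? A barrier is always a barrier at some level, so the first thing to ask is which one, and on which structures. The saddle point and the minima on both sides were optimised at B3LYP-D3(BJ)/def2-SVP in the gas phase, and every other level here is a single point on those optimised structures. That leaves three open questions. How high is the barrier at the level of the optimisation? What do the two single points give? And how large is the shift at each of them?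

Barriers are counted from the minimum at the reactant end of the path; unless something else is named they are given in electronic energy, in the gas phase, at B3LYP-D3(BJ)/def2-SVP. The ring closure faces a barrier of 13.6 kcal/mol in electronic energy above the minimum at the reactant end of the path at B3LYP-D3(BJ)/def2-SVP in the gas phase. The first single point yields a barrier of 14.3 kcal/mol in electronic energy above the minimum at the reactant end of the path at B3LYP/def2-SVP//B3LYP-D3(BJ)/def2-SVP in the gas phase. The second single point, at a level with another functional and another basis set, yields a barrier of 18.0 kcal/mol in electronic energy above the minimum at the reactant end of the path at M06-2X/def2-TZVP//B3LYP-D3(BJ)/def2-SVP in the gas phase.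

And what of the product end of the path? The step from open chain to closed ring carries a reaction energy in electronic energy between the minima at the two ends of the path at B3LYP-D3(BJ)/def2-SVP in the gas phase that comes to -10.9 kcal/mol. The first single point returns a reaction energy in electronic energy between the minima at the two ends of the path at B3LYP/def2-SVP//B3LYP-D3(BJ)/def2-SVP in the gas phase that comes to -10.3 kcal/mol. The second single point returns a reaction energy in electronic energy between the minima at the two ends of the path at M06-2X/def2-TZVP//B3LYP-D3(BJ)/def2-SVP in the gas phase that comes to -13.7 kcal/mol.

How large, then, is each shift in the barrier, taken against the level of the optimisation? The sceptic asks this of each single point in turn. Going from B3LYP-D3(BJ)/def2-SVP to B3LYP/def2-SVP//B3LYP-D3(BJ)/def2-SVP, in electronic energy in the gas phase, moves the barrier, counted from the minimum at the reactant end of the path, by 0.7 kcal/mol, which counts as about the same. For the second single point, going from B3LYP-D3(BJ)/def2-SVP to M06-2X/def2-TZVP//B3LYP-D3(BJ)/def2-SVP, in electronic energy in the gas phase, raises the barrier, counted from the minimum at the reactant end of the path, by 4.5 kcal/mol.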